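`COC(=O)[C@H]1[C@H]([N+](=O)[O-])[C@@:4]2(C)[N:7]=[N:6][C@@H:1]1[N:2]=[N:3]2`

The bonds that have to be broken are C4-N3 and N2-C1, in the step `COC(=O)[C@H]1[C@H]([N+](=O)[O-])[C@@:4]2(C)[N:7]=[N:6][C@@H:1]1[N:2]=[N:3]2>>COC(=O)[C@H]1[C@H]([N+](=O)[O-])[C:4](C)=[N:7][N:6]=[CH:1]1.[N:2]#[N:3]`. The step drawn here, read from left to right, is a retro-Diels-Alder loss of dinitrogen from the bicyclic adduct of an azine and an alkene.

The reactant, `COC(=O)[C@@H]1[C@H:1]2[N:2]=[N:3][C@:4](C)([N:7]=[N:6]2)[C@H]1[N+](=O)[O-]`, is a cage of eight ring atoms. Two bridgehead carbons are joined by three bridges of two atoms each, and any two of these bridges, with the bridgeheads, close a six-membered ring. The bridgeheads are C1 and C4. One bridge is the doubly bonded pair N2 and N3, with N2 on C1 and N3 on C4. The second is the doubly bonded pair N6 and N7, with N6 on C1 and N7 on C4. The third consists of two carbons, each with one hydrogen. The carbon on C4 bears a nitro group, and the carbon on C1 bears a methyl ester group. C4 carries a methyl group and no hydrogen, while C1 carries one hydrogen.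

On the product side stand two molecules. One is `COC(=O)[C@@H]1[CH:1]=[N:6][N:7]=[C:4](C)[C@H]1[N+](=O)[O-]`, a six-membered ring of four carbons and the adjacent nitrogens N6 and N7. The other is `[N:2]#[N:3]`, made of N2 and N3. No pair of atoms is bonded in the products that was unbonded in the reactant; the change lies in bond multiplicity. N3-N2 rises to a triple bond. C4-N7 rises to a double bond, and C1-N6 rises to a double bond. N6-N7 drops to a single bond. C4 and C1 each have three neighbours in the product ring, where the reactant gives them four.

Reaction energies are differences between the separate, relaxed molecules of the two sides; the two levels differ in how the energy is computed, not in the structures: the geometries are those of B3LYP-D3(BJ)/def2-SVP; electronic energies in the gas phase are used throughout. The reaction energy of this step is -34.4 kcal/mol at B3LYP-D3(BJ)/def2-SVP, -39.7 kcal/mol at B3LYP-D3(BJ)/def2-TZVP; that is a shift of -5.3 kcal/mol. Among the 538 steps counted for this class, the median shift is -5.9 kcal/mol and eight of ten fall between -6.4 kcal/mol and -5.3 kcal/mol; this step is among those counted and lies at the upper end of that span. For a further step in this class, take 5.9 kcal/mol off the value at B3LYP-D3(BJ)/def2-SVP, and the result estimates that step's reaction energy at B3LYP-D3(BJ)/def2-TZVP, give or take 0.6 kcal/mol, that span's farthest reach from its median; the margin tells how well the one level can stand in for the other in this class, not how accurate either is. Applied to this step, the rule turns -34.4 kcal/mol into -40.3 kcal/mol (less 5.9 kcal/mol); at B3LYP-D3(BJ)/def2-TZVP the calculation gives -39.7 kcal/mol, a gap of 0.6 kcal/mol, inside the margin.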